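`C[N:14]([CH:9]=O)[C@@H:8](C)[CH:2]=O>>C[N:14]([CH:2]=O)[C@H:8](C)[CH:9]=O` is the first reaction, and I start with its four named atoms. N14 is an amide nitrogen. It carries a methyl group, the formyl carbon C9 and the stereocentre C8. C9 is the carbon of that formamide, with one hydrogen and a double bond to oxygen. C8 is a saturated carbon with four different neighbours: a methyl group, a hydrogen, N14 and the carbon C2. C2 is a formyl carbon too, this one bound to C8, which is an aldehyde in the reactant. The molecule holds two formyl groups, one on nitrogen and one on the carbon next to that nitrogen.

What changes there: C8-C9 forms, N14-C2 forms, C8-C2 breaks, N14-C9 breaks. The two formyl groups trade places across the link between C8 and N14, and that link itself stays. At the transition state the reacting atoms form a ring of four: C8, C9, N14, C2. In the product C2 is the formamide carbon and C9 is the aldehyde carbon. Written without labels, `C[C@@H](C=O)N(C)C=O` goes to `C[C@H](C=O)N(C)C=O`: same groups, same connectivity, and the stereo mark at the central carbon is the other one. The product is the mirror image of the reactant, with no new kind of group in it.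

`[H]/N=C([C:13](O)=[O:5])/[CH:4]=[CH:12]/[NH2:7]>>[H]/N=C1\[C:13](O)([OH:5])[CH:4]1/[CH:12]=[N:7]/[H]` is the second reaction. C13 is the carbon of a carboxylic acid group and O5 is its carbonyl oxygen. The acid group sits on an unlabelled imine carbon, and that same carbon also holds C4. C4 and C12 are the two ends of a carbon-carbon double bond. C12 carries the amino nitrogen N7, and H7 is one of the two hydrogens on N7. The reactant is an open chain: amino group, alkene, imine, acid.

What changes here: C13-C4 forms, O5-H7 forms, N7-H7 breaks. In the same step, going by the drawings, C4-C12 drops to a single bond, N7-C12 rises to a double bond, and C13-O5 drops to a single bond. At the transition state the reacting atoms form a ring of six: C13, C4, C12, N7, H7, O5. The product holds a three-membered carbon ring that the reactant does not have, built from the imine carbon, C13 and C4. C13 now carries two hydroxyl groups, and the acid group is gone. The side chain on C4 is now an imine, with C12 doubly bonded to N7, and the amino group and the alkene are gone as well.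

Side by side, read off the drawings. Each reaction makes one new carbon-carbon bond, and in each the new bond ends at a carbon that starts out doubly bonded to oxygen. In the first reaction that carbonyl group is still a carbonyl group at the end; in the second reaction it ends as a carbon with two hydroxyl groups. The first reaction breaks a carbon-carbon bond and a carbon-nitrogen bond; the second reaction breaks neither kind. The first reaction closes no ring in its product and keeps every functional group; the second reaction closes a ring and swaps its set of groups for another. There are plenty of differences, then. For the energy bookkeeping, one thing to note: one or more of the bonds that form or break in the second reaction end at a hydrogen atom, in the first reaction none does; both start from one molecule and end as one.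

How high is each barrier, and how does it read in each kind of energy?

All barriers here stand at ωB97M-V/def2-TZVP on geometries from B3LYP-D3(BJ)/def2-SVP in the gas phase; each barrier is counted from the minimum at the reactant end of the path. Temperature 298.15 K; zero-point and thermal terms from the frequencies at B3LYP-D3(BJ)/def2-SVP. For the first reaction, in kcal/mol: 79.6 in electronic energy, 77.7 with zero-point energy, 77.3 as an enthalpy, 78.7 as a free energy (harmonic, 1 atm), 78.4 as a free energy (low modes after Grimme, 1 M). The second reaction's barrier in kcal/mol: electronic energy 76.2; with zero-point energy 72.8; enthalpy 72.1; free energy (harmonic, 1 atm) 74.0; free energy (low modes after Grimme, 1 M) 73.7.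

What does zero-point energy do to each? In the calculation, adding zero-point energy moves the second reaction's barrier by -3.4 kcal/mol and the first reaction's by -1.9 kcal/mol: the second reaction's step is the lower by 1.5 kcal/mol. Next comes the step out of the enthalpy: from enthalpy to free energy (harmonic, 1 atm) the first reaction's barrier shifts by +1.4 kcal/mol and the second's by +1.9 kcal/mol: the two steps are about the same. Where do these two zero-point steps sit among many computed reactions of their own kind? For the one kind, among the 4,051 computed reactions from one molecule with no hydrogen among the atoms whose bonds form or break the zero-point step has a median of -1.8 kcal/mol and its first and last tenth at -3.3 kcal/mol and -0.8 kcal/mol: the first reaction's, -1.9 kcal/mol, lies between these two tenths. For the other kind, among the 2,900 computed reactions from one molecule with a hydrogen among the atoms whose bonds form or break the zero-point step has a median of -3.7 kcal/mol and its first and last tenth at -5.5 kcal/mol and -2.6 kcal/mol: the second reaction's, -3.4 kcal/mol, lies between these two tenths. What about the standard state? A move of the standard state from 1 atm to 1 M changes neither free-energy barrier: one species goes in and one saddle point comes out in each reaction. Comparing the two ends of the ladder, the first reaction's barrier is the higher in both: by 3.4 kcal/mol in electronic energy and by 4.7 kcal/mol in free energy (low modes after Grimme, 1 M), a gap wider by 1.3 kcal/mol. And for pairs like this one, the zero-point step is the lower where a hydrogen is among the atoms whose bonds form or break, as in 81 of 100 pairs of this kind.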